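Two bonds have to be made in `Br[c:6]1[cH:8][cH:2]o[cH:3]1.C1CC[C:5](=[S:7])CC1>>Br[C:6]1=[CH:8][C@@H:2]2O[C@H:3]1[C:5]1(CCCCC1)[S:7]2`: C3-C5 and C2-S7. None has to be broken outright, as every atom joined on the left stays joined on the right. Is that the whole of it? A careful reader checks the drawing again. C5-S7 drops to a single bond. C8-C2 drops to a single bond, C3-C6 drops to a single bond, and C6-C8 rises to a double bond. The bromine stays on C6, and the ring oxygen stays between C2 and C3, where it ends as a bridge. C3 takes up the thiocarbonyl carbon C5, and C2 takes up the sulfur S7.

The step drawn here, read from left to right, is a hetero-Diels-Alder reaction of a diene with a thiocarbonyl compound.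

What has to be known next? How high is the saddle point between these two sides, and how much does that height depend on the level of theory used to evaluate it? Any answer has to begin with the structures themselves. The saddle point and the minima on both sides were optimised at B3LYP-D3(BJ)/def2-SVP in the gas phase. Every other level below is a single point on those geometries: the structures stay fixed, and only the energy is evaluated anew.

Unless something else is named, an energy here is an electronic energy at B3LYP-D3(BJ)/def2-SVP in the gas phase and a barrier is counted from the separated molecules. On these terms, the calculation gives a barrier of 7.3 kcal/mol at B3LYP-D3(BJ)/def2-SVP in the gas phase, in electronic energy, above the separated molecules. That is one number from one level, and a sceptic asks for others. What does B3LYP-D3(BJ)/6-31G(d) make of the same structures? Here the saddle point carries a barrier of 7.8 kcal/mol at B3LYP-D3(BJ)/6-31G(d)//B3LYP-D3(BJ)/def2-SVP in the gas phase, in electronic energy, above the separated molecules. What does B3LYP/6-31G(d) make of them? That single point returns a barrier of 19.0 kcal/mol at B3LYP/6-31G(d)//B3LYP-D3(BJ)/def2-SVP in the gas phase, in electronic energy, above the separated molecules. And ωB97X-D/def2-TZVP, a different name in both its parts? The same structures then come with a barrier of 15.2 kcal/mol at ωB97X-D/def2-TZVP//B3LYP-D3(BJ)/def2-SVP in the gas phase, in electronic energy, above the separated molecules.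

A barrier is only one side of the matter, and the two ends of the step need checking as well. What is the product worth against the separated molecules? The geometry's own level assigns the step a reaction energy of -12.4 kcal/mol at B3LYP-D3(BJ)/def2-SVP in the gas phase, in electronic energy, between the separate, relaxed molecules of the two sides. Next comes a reaction energy of -12.4 kcal/mol at B3LYP-D3(BJ)/6-31G(d)//B3LYP-D3(BJ)/def2-SVP in the gas phase, in electronic energy, between the separate, relaxed molecules of the two sides. The third single point has a reaction energy of -0.7 kcal/mol at B3LYP/6-31G(d)//B3LYP-D3(BJ)/def2-SVP in the gas phase, in electronic energy, between the separate, relaxed molecules of the two sides. The step closes with a reaction energy of -11.2 kcal/mol at ωB97X-D/def2-TZVP//B3LYP-D3(BJ)/def2-SVP in the gas phase, in electronic energy, between the separate, relaxed molecules of the two sides.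

One question remains for the saddle point: how far does each barrier lie from the one at the level that supplied the structures? Taking the levels in the same order, going from B3LYP-D3(BJ)/def2-SVP to B3LYP-D3(BJ)/6-31G(d)//B3LYP-D3(BJ)/def2-SVP, in electronic energy in the gas phase, moves the barrier, counted from the separated molecules, by 0.5 kcal/mol: the two values count as about the same. For the next one, going from B3LYP-D3(BJ)/def2-SVP to B3LYP/6-31G(d)//B3LYP-D3(BJ)/def2-SVP, in electronic energy in the gas phase, raises the barrier, counted from the separated molecules, by 11.7 kcal/mol. For the remaining one, going from B3LYP-D3(BJ)/def2-SVP to ωB97X-D/def2-TZVP//B3LYP-D3(BJ)/def2-SVP, in electronic energy in the gas phase, raises the barrier, counted from the separated molecules, by 7.9 kcal/mol.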